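The problem as it is set: take the step `C=[C:3](/[C:6](N)=[C:1](\N)O)[CH3:4]>>C=[C:3]=[C:6](N)[C:1](N)(O)[CH3:4]`. How high is the barrier, and what is the reaction energy? The convention comes next.

The RGD1 data set gives the saddle point and the energies: electronic energies at B3LYP-D3/TZVP in the gas phase, each side as the set optimised it. Ours, on the set's geometries, are the bond orders (Wiberg, IAO basis) and the IAO charges, at B3LYP-D3(BJ)/def2-SVP. The set assigned the saddle point to this reaction with a trained classifier, and it reports no path followed from it at a DFT level.

I read the structures. In the reactant the methyl carbon C4 sits on C3. In the product it sits on C1, which also carries an amino group and a hydroxyl group. So C4-C3 breaks and C4-C1 forms. C1-C6 drops to a single bond. C6-C3 rises to a double bond, and C3 is the middle carbon of an allene in the product. The reacting atoms C4, C3, C6 and C1 make a ring of four. I commit to that: a methyl shift from C3 to C1.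

Now the height. The forecaster reasoned that a saturated carbon shifting over three carbons could not bond well to both termini at once. It expected a costly shift for that reason. The forecaster thought that the amino and hydroxyl groups would soften the cost somewhat.

The calculation gives an 87.6 kcal/mol barrier above the reactant. On the barrier: the blind forecast of 53.0 kcal/mol for the barrier came out 34.6 kcal/mol too low.

Next, where the methyl carbon sits. The forecaster expected both partial bonds to be long. It reasoned that C1 would be the better stabilised terminus, so that the forming bond should be the longer of the two.

The calculation places 2.31 Å for C4-C1 and 2.14 Å for C4-C3 at the transition state. On the forming bond: the forecast of 2.20 Å for C4-C1 came out 0.11 Å too short, which counts as a hit. On the breaking bond: the forecast of 2.10 Å for C4-C3 came out 0.04 Å too short, which counts as a hit.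

I check the bond orders at the same point. The calculation gives a C4-C1 bond order of 0.33 and a C4-C3 bond order of 0.46. This is a central transition state.

What remains is the energy balance. The calculation gives a reaction energy of 14.8 kcal/mol. For the way back it gives a 72.8 kcal/mol reverse barrier above the product.

The answer: a barrier of 87.6 kcal/mol above the reactant at B3LYP-D3/TZVP; a reaction energy of 14.8 kcal/mol at B3LYP-D3/TZVP.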